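A: In `COC[C:5]#[N+:6][N-:9]/[C:1](C)=[N:4]/C(C)C>>COC[c:5]1[n:6][n:9][c:1](C)[n:4]1C(C)C` one bond has to be made, C5-N4, and no bond has to break.

B: What else changes in the drawing?

A: C1-N4 drops to a single bond and N9-C1 rises to a double bond. C5-N6 is drawn triple on the left and stands as a ring bond on the right. The left side carries a formal plus on N6 and a formal minus on N9; the right side carries no formal charge.

B: And the groups?

A: The methoxymethyl group stands on C5, the methyl group on C1 and the isopropyl group on N4. The product ring has five atoms: C5, N6, N9, C1 and N4.

A: The step drawn here, read from left to right, is a ring closure of an N-imidoyl nitrile imine to a 4H-1,2,4-triazole.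

B: What is open, then? How high is the barrier to that closure, how much energy does the step set free, and how far do those numbers differ from level to level?

A: The saddle point and the minima on both sides were optimised at B3LYP-D3(BJ)/def2-SVP; every other level here is a single point on those geometries. The setting, unless another is named: electronic energy, B3LYP-D3(BJ)/def2-SVP, the gas phase, with a barrier measured from the reactant at its lowest located minimum.

B: Start with the level of the geometries. What does the closure cost?

A: The calculation gives a barrier that comes to 5.0 kcal/mol in electronic energy above the reactant at its lowest located minimum at B3LYP-D3(BJ)/def2-SVP in the gas phase. The step as a whole carries a reaction energy of -57.4 kcal/mol in electronic energy between the reactant and the product, each at its lowest located minimum at B3LYP-D3(BJ)/def2-SVP in the gas phase.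

B: Now B3LYP-D3(BJ)/6-31G(d), with a different basis set. Which barrier comes out on the same geometries?

A: On those geometries the calculation yields a barrier that comes to 4.0 kcal/mol in electronic energy above the reactant at its lowest located minimum at B3LYP-D3(BJ)/6-31G(d)//B3LYP-D3(BJ)/def2-SVP in the gas phase. Beside it stands a reaction energy of -59.1 kcal/mol in electronic energy between the reactant and the product, each at its lowest located minimum at B3LYP-D3(BJ)/6-31G(d)//B3LYP-D3(BJ)/def2-SVP in the gas phase.

B: And M06-2X/6-311+G(d,p), where functional and basis set both differ?

A: On the same geometries the calculation arrives at a barrier that comes to 4.6 kcal/mol in electronic energy above the reactant at its lowest located minimum at M06-2X/6-311+G(d,p)//B3LYP-D3(BJ)/def2-SVP in the gas phase. Beside it stands a reaction energy of -63.8 kcal/mol in electronic energy between the reactant and the product, each at its lowest located minimum at M06-2X/6-311+G(d,p)//B3LYP-D3(BJ)/def2-SVP in the gas phase.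

B: How far is that barrier from the one at the level of the geometries?

A: Going from B3LYP-D3(BJ)/def2-SVP to M06-2X/6-311+G(d,p)//B3LYP-D3(BJ)/def2-SVP, in electronic energy in the gas phase, moves the barrier, counted from the reactant at its lowest located minimum, by 0.4 kcal/mol: the two values count as about the same.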